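The bonds that have to be made in `C[C:3](=[O:4])[CH:6]=[C:2]=[O:1].C[C:9](CC(F)(F)F)=[O:10]>>C[C:3]1=[CH:6][C:2](=[O:1])[O:10][C@:9](C)(CC(F)(F)F)[O:4]1` are O4-C9 and C2-O10; none has to be broken outright, and the remaining drawn changes are changes of bond order. As drawn, from left to right, this step is a [4+2] cycloaddition of an alpha-oxoketene with a carbonyl compound to a 1,3-dioxin-4-one.

The alpha-oxoketene, `C[C:3](=[O:4])[CH:6]=[C:2]=[O:1]`, has O4 double-bonded to C3, and C3 also bears a methyl group. A single bond joins C3 to C6, a carbon with one hydrogen, and C6 is double-bonded to the ketene carbon C2, which bears O1 as its terminal oxygen. The reacting atoms of this molecule are the two ends of the four-atom run O4, C3, C6, C2. The carbonyl compound, `C[C:9](CC(F)(F)F)=[O:10]`, is a ketone. Its C9 is double-bonded to O10 and bears a methyl group and a methylene group, and that methylene group carries a trifluoromethyl group. The reacting atoms of this molecule are the two atoms of its carbonyl group, with O4 joining C9 and O10 joining C2.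

Four drawn changes of order go with the two new bonds. O4-C3 drops to a single bond, C6-C2 drops to a single bond, C9-O10 drops to a single bond, and C3-C6 rises to a double bond.

The product, `C[C:3]1=[CH:6][C:2](=[O:1])[O:10][C@:9](C)(CC(F)(F)F)[O:4]1`, holds a new six-membered ring of O4, C3, C6, C2, O10 and C9. C9 is now a stereocentre as drawn, bearing two ring oxygens, its methyl group and its methylene group. C2 bears O1 as a carbonyl oxygen and O10 as a ring oxygen, and C3 bears O4, its methyl group and the double bond to C6.

The geometries come from B3LYP-D3(BJ)/def2-SVP; the barriers, electronic energies in the gas phase, count from the complex of the two partners. From the separated molecules this step's barrier at B3LYP-D3(BJ)/def2-SVP reads -2.9 kcal/mol: the minus sign means that the saddle point lies below them; they first bind to a complex 8.9 kcal/mol below them, and from that complex the barriers here are counted. The depth of the complex is no sharp number here: in a double-zeta basis close partners borrow each other's basis functions, and that lowers both the complex and the transition state by a few kcal/mol against the separated molecules.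

6.0 kcal/mol at B3LYP-D3(BJ)/def2-SVP, 8.3 kcal/mol at B3LYP-D3(BJ)/def2-TZVP: this step's barrier moves by +2.3 kcal/mol between the two. That move has a median of +1.7 kcal/mol in its class (248 steps computed alike) and runs from +0.8 kcal/mol to +2.4 kcal/mol in eight of ten: this step lies inside that span. A next step of this class computed alike: its barrier at B3LYP-D3(BJ)/def2-SVP plus the class's median, give or take 0.9 kcal/mol, is what to expect at B3LYP-D3(BJ)/def2-TZVP: it held in eight of ten or more of these steps. For this step too the sum came within the allowance: 7.7 kcal/mol, 0.6 kcal/mol from its barrier at B3LYP-D3(BJ)/def2-TZVP; with nothing added the two barriers lie 2.3 kcal/mol apart; this step is itself among the 248 steps counted.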